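Bonds to make and break in `CO[B:5](OC)[CH2:7][C:8](C1CCCC1)=[O:1]>>CO[B:5](OC)[O:1][C:8](C1CCCC1)=[CH2:7]`: B5-O1 has to form and B5-C7 has to break. As drawn, from left to right, this step is a 1,3-shift of boron from carbon to oxygen in an alpha-boryl ketone.

Note to self on the labels: O1 is the carbonyl oxygen, B5 the boron, C7 the methylene carbon and C8 the carbonyl carbon. The numbers are only names and give no positions along the chain.

The reactant is `CO[B:5]([CH2:7][C:8](=[O:1])C1CCCC1)OC`, one neutral molecule with no formal charges. B5 has three neighbours: the oxygens of two methoxy groups and C7. C7 carries two hydrogens and links B5 to C8. C8 also has three neighbours: C7, O1 and one carbon of a cyclopentyl ring. O1 is double-bonded to C8 and has no other bond in the drawing. Reading along the reacting atoms, the chain runs B5, C7, C8, O1, with boron at one end and oxygen at the other.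

Within that chain, C7-C8 rises to a double bond and C8-O1 drops to a single bond. No hydrogen changes its atom, and reactant and product are isomers.

The product is `[CH2:7]=[C:8]([O:1][B:5](OC)OC)C1CCCC1`. What is new in it is the B5-O1 bond and the double bond between C7 and C8: B5 now bears three oxygens, O1 bridges B5 and C8, and C7 is a terminal methylene carbon. B5 has three neighbours on both sides of the arrow, and the two methoxy groups on B5 and the five-carbon ring on C8 stand the same on both sides.

Both barriers are electronic energies in the gas phase, counted from the reactant at its lowest located minimum, on geometries from B3LYP-D3(BJ)/def2-SVP. The barrier of this step: 29.1 kcal/mol at B3LYP/def2-SVP; 29.0 kcal/mol at B3LYP-D3(BJ)/def2-SVP; the move, -0.1 kcal/mol. That move has a median of +0.7 kcal/mol in its class (50 steps computed alike) and runs from 0.0 kcal/mol to +1.4 kcal/mol in eight of ten: this step lies under the lower end of that span. What to allow for on a next step of this class computed alike: 0.7 kcal/mol around the barrier at B3LYP/def2-SVP with the class's median added, as in eight of ten or more of these steps. For this step the sum did not come within the allowance: 29.8 kcal/mol, 0.8 kcal/mol from its barrier at B3LYP-D3(BJ)/def2-SVP; with nothing added the two barriers lie 0.1 kcal/mol apart; this step is one of the 50 steps counted.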